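Five atoms make up the ring in which the bonds change, and the drawn reaction holds them all: `C=C/[CH:1]=[N+:7](/C)[CH2-:6].CO[C:3]#[C:5]C>>C=C[C@@H:1]1[N:7](C)[CH2:6][C:5](C)=[C:3]1OC`. C1, N7 and C6 belong to `C=C/[CH:1]=[N+:7](\[CH2-:6])C`, with a formal plus charge on N7 and a formal minus charge on the methylene end C6. C3 and C5 are the two alkyne carbons of `C[C:5]#[C:3]OC`: C3 bears the methoxy group and C5 the methyl group. C1-C3 forms and C6-C5 forms, which closes the ring of `C=C[C@H:1]1[C:3](OC)=[C:5](C)[CH2:6][N:7]1C`. C1-N7 drops to a single bond, and C3-C5 drops from a triple to a double bond. The step drawn here, read from left to right, is a 1,3-dipolar cycloaddition of an azomethine ylide to an alkyne.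

One saddle point lies between these structures, yet its barrier can be quoted as several numbers. How high is it in each kind of energy? From which starting point is it counted?

For the numbers that come next, here the level is ωB97M-V/def2-TZVP//B3LYP-D3(BJ)/def2-SVP in the gas phase, energies are told in electronic energy and a barrier is measured from the separated molecules, save where something else is named. On this footing the step faces a 2.9 kcal/mol barrier at ωB97M-V/def2-TZVP//B3LYP-D3(BJ)/def2-SVP in the gas phase, in electronic energy, above the separated molecules. The first correction is for zero-point motion, and the step then faces a 4.3 kcal/mol barrier at ωB97M-V/def2-TZVP//B3LYP-D3(BJ)/def2-SVP in the gas phase, in electronic energy with zero-point energy, above the separated molecules. The next rung of the ladder is a 3.6 kcal/mol barrier at ωB97M-V/def2-TZVP//B3LYP-D3(BJ)/def2-SVP in the gas phase, in enthalpy, above the separated molecules.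

The free energy of activation is the free-energy difference between the saddle point and its starting species, taken at a stated temperature and standard state. On that scale the step faces an 18.0 kcal/mol barrier at ωB97M-V/def2-TZVP//B3LYP-D3(BJ)/def2-SVP in the gas phase, in free energy (harmonic, 1 atm), above the separated molecules. The low modes get a treatment of their own in a 17.9 kcal/mol barrier at ωB97M-V/def2-TZVP//B3LYP-D3(BJ)/def2-SVP in the gas phase, in free energy (low modes after Grimme, 1 atm), above the separated molecules. The standard state is the last choice, and it gives a 16.1 kcal/mol barrier at ωB97M-V/def2-TZVP//B3LYP-D3(BJ)/def2-SVP in the gas phase, in free energy (harmonic, 1 M), above the separated molecules. The same choice with the low modes treated in the second way gives a 16.0 kcal/mol barrier at ωB97M-V/def2-TZVP//B3LYP-D3(BJ)/def2-SVP in the gas phase, in free energy (low modes after Grimme, 1 M), above the separated molecules.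

Now the starting point. The two partners can also begin as a complex, a minimum at the reactant end of the path. From this minimum the climb is a 9.0 kcal/mol barrier at ωB97M-V/def2-TZVP//B3LYP-D3(BJ)/def2-SVP in the gas phase, in electronic energy, above the complex of the two partners. The free-energy count from the same minimum is a 12.2 kcal/mol barrier at ωB97M-V/def2-TZVP//B3LYP-D3(BJ)/def2-SVP in the gas phase, in free energy (harmonic, 1 atm), above the complex of the two partners. The geometry level offers its own view of the two zeros. There, counted from the complex of the two partners the barrier in electronic energy at B3LYP-D3(BJ)/def2-SVP in the gas phase is 7.6 kcal/mol higher than counted from the separated molecules. The depth of the complex is no sharp number here: in a double-zeta basis close partners borrow each other's basis functions, and that lowers both the complex and the transition state by a few kcal/mol against the separated molecules.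

The path ends at the ring. The step has a reaction energy of -74.6 kcal/mol at B3LYP-D3(BJ)/def2-SVP in the gas phase, in electronic energy, between the minima at the two ends of the path. The step has a reaction energy of -82.2 kcal/mol at ωB97M-V/def2-TZVP//B3LYP-D3(BJ)/def2-SVP in the gas phase, in electronic energy, between the minima at the two ends of the path.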